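`O=[C:1]=[CH:5]F.COC(OC)[CH:6]=[O:9]`

On C5, the end carbon of the first molecule, sit one fluorine and one hydrogen. C5 is doubly bonded to C1, and C1 carries a doubly bonded oxygen of its own and nothing else. This molecule is fluoroketene, `O=[C:1]=[CH:5]F`. The second molecule is dimethoxyacetaldehyde, `COC(OC)[CH:6]=[O:9]`. Its formyl carbon, C6, is doubly bonded to O9 and carries one hydrogen. Next to C6 stands a carbon that bears one hydrogen and two methoxy groups, the dimethoxymethyl group, and as drawn this group keeps all its bonds through the reaction.

The reacting atoms are thus C1 and C5 on the one side, C6 and O9 on the other. In the single step drawn, C5-C6 forms between the fluorine-bearing carbon and the formyl carbon, C1-O9 forms between the central carbon of fluoroketene and the aldehyde oxygen, C5-C1 drops to a single bond, and C6-O9 drops to a single bond.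

The product, `COC(OC)[C@H:6]1[O:9][C:1](=O)[C@@H:5]1F`, is a lactone with a four-membered ring. The ring runs from C1 through C5 and C6 to O9 and back to C1. C1 is now the carbonyl carbon of the lactone: its doubly bonded oxygen stays outside the ring, and it is joined to O9 and C5. C5 still carries its fluorine and its hydrogen. C6 still carries its hydrogen and the dimethoxymethyl group. The fluorine and the dimethoxymethyl group therefore end up on neighbouring ring carbons, and O9 is the ring oxygen between C6 and C1. The drawing of the product fixes the configuration at both C5 and C6.

This reaction's class has a card, which rests on 36 reactions of our own computing; each is, as drawn, a [2+2] cycloaddition of a ketene with a carbonyl compound to a beta-lactone, and has a path that joins its two ends; all of them pair a monosubstituted ketene with an aliphatic aldehyde, and vary in the group on the ketene's end carbon and in the group that bears the formyl group. A barrier counts from the separated molecules; all energies are electronic, at ωB97M-V/def2-TZVP//B3LYP-D3(BJ)/def2-SVP in the gas phase. From 11.7 kcal/mol to 22.3 kcal/mol run the middle eight tenths of the card's barriers; the median of all is 17.1 kcal/mol. With each member left out in turn, the median of the others misses its barrier by 3.3 kcal/mol on the mean and comes within two kcal/mol for 44% of them. Made without this reaction, the estimate is 17.2 kcal/mol. The barrier from the calculation itself is 12.1 kcal/mol. Against the card's middle eight tenths this barrier lies inside the span. The estimate came out 5.1 kcal/mol too high, a miss larger than the card's mean error of 3.3 kcal/mol. At the saddle point, C5-C6: between 2.17 Å and 2.48 Å in eight of ten of the card's reactions, 2.29 Å by the card's estimate, 2.46 Å in the calculation; C1-O9: between 1.66 Å and 1.99 Å in eight of ten of the card's reactions, 1.88 Å by the card's estimate, 1.77 Å in the calculation. The saddle point is early, judged by how far the bond changes have come.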